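Which groups sit on the reacting atoms, and what can be read off before any number is trusted? The bromo member is drawn as `C[Si](C)(C)[c:1]1[cH:5][cH:6]oc(=O)[cH:7]1.Br[C:9]#[CH:4]>>C[Si](C)(C)[C:1]1=[CH:5][C@@H:6]2OC(=O)[C@H:7]1[CH:4]=[C:9]2Br`. In the pyrone ring, C6 carries the ring oxygen, C7 is bonded to the carbonyl carbon, and C1, next to C7, carries the trimethylsilyl group. In the alkyne, C4 bears a hydrogen and C9 bears bromine. The new bonds C7-C4 and C6-C9 form. The difluoromethyl member keeps the same pyrone and takes `[CH:4]#[C:9]C(F)F` as its alkyne. The one change sits on C9, an atom that gains a bond.

What might that change do? The forecaster reasoned that bromine would polarise the triple bond strongly. It argued that bromine, being polarizable, would stabilise the partial charge developing at C9. The difluoromethyl group was thought to withdraw only through the single bonds and to polarise the alkyne less. The forecaster expected the bromo member to have the lower barrier, and it guessed how wide the gap would be.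

Unless something else is named, an energy here is an electronic energy at ωB97M-V/def2-TZVP on geometries from B3LYP-D3(BJ)/def2-SVP in the gas phase, and a barrier is counted from the separated molecules. On the order of the two members: the blind forecast that the bromo member would have the lower barrier does not hold: the barrier in electronic energy above the separated molecules at ωB97M-V/def2-TZVP//B3LYP-D3(BJ)/def2-SVP in the gas phase for the bromo member, 22.0 kcal/mol, is higher than that for the difluoromethyl member, 18.8 kcal/mol. The blind forecast of 1.5 kcal/mol for the gap by which the bromo member would lie below the other, both barriers taken in electronic energy above the separated molecules at ωB97M-V/def2-TZVP//B3LYP-D3(BJ)/def2-SVP in the gas phase, came out 4.7 kcal/mol too large. How large, then, is the effect of the change? The barrier in electronic energy above the separated molecules at ωB97M-V/def2-TZVP//B3LYP-D3(BJ)/def2-SVP in the gas phase of the difluoromethyl member lies 3.2 kcal/mol below that of the bromo member.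

What has to be known next is what each transition state looks like. Bond orders are Wiberg bond orders in the IAO basis and charges are IAO charges, at B3LYP-D3(BJ)/def2-SVP. Where on the path does the saddle point stand? The transition state is early in both members. How do the two new bonds compare within each member? At the transition state of the bromo member, C7-C4 and C6-C9 are about equally far along, and at the transition state of the difluoromethyl member, C7-C4 and C6-C9 are about equally far along. Do the members part on these bonds or on the carbons of the ring? The two members are about the same in the share of its change in bond order that C7-C4 has made, the share of its change in bond order that C6-C9 has made, the charge on C7 and the charge on C6, all at the transition state.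

The alkyne carbons remain to be checked, beginning with the atom that bears the group. The charge on C9 at the transition state of the bromo member, -0.19 e, is more negative than that at the transition state of the difluoromethyl member, -0.09 e. Its partner, the carbon bearing hydrogen, comes next: the charge on C4 at the transition state of the difluoromethyl member, -0.16 e, is more positive than that at the transition state of the bromo member, -0.20 e.

Where does each step end? The reaction energy in electronic energy between the separate, relaxed molecules of the two sides at ωB97M-V/def2-TZVP//B3LYP-D3(BJ)/def2-SVP in the gas phase for the bromo member, -47.8 kcal/mol, and that for the difluoromethyl member, -47.1 kcal/mol, are about the same. A final question: how far does the contrast between the members hang on the method? The barrier in electronic energy above the separated molecules at B3LYP-D3(BJ)/def2-SVP in the gas phase for the bromo member, 17.4 kcal/mol, is higher than that for the difluoromethyl member, 14.3 kcal/mol.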